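What could the forecaster see? The structures, the bonds that change, the level and the medium. What could it not see? Any number of the calculation. I start where it started, with the drawing.

The step as drawn: `CC[B:9](CC)[CH2:8][C:6](c1ccncc1)=[O:7]>>CC[B:9](CC)[O:7][C:6](c1ccncc1)=[CH2:8]`. As drawn, from left to right, this step is a 1,3-shift of boron from carbon to oxygen in an alpha-boryl ketone.

I read the left side. B9 carries two ethyl groups and a bond to C8. C8 is a methylene carbon joined to the carbonyl carbon C6. C6 carries a pyridyl ring and a double bond to O7. Now the right side. B9 sits on O7. C8 is a methylene end, double-bonded to C6. Both ethyl groups stay on B9. The pyridyl ring stays on C6. I fix the changes. B9-O7 forms. B9-C8 breaks. C8-C6 rises to a double bond. C6-O7 drops to a single bond. Those four atoms are what I follow from here.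

Now the forecaster's line of thought. The forecaster reasoned that the empty orbital on boron would meet a lone pair on the carbonyl oxygen. It reasoned that this contact should cost little. The forecaster argued that a cyclic shift of this kind should have a low barrier. The forecaster thought that trading a boron-carbon bond for a much stronger boron-oxygen bond would release energy. It concluded that the transition state should look like the reactant and be early. It expected B9-C8 to be only partly stretched from a normal single bond. It expected B9-O7 to stand near a dative contact length.

I turn to the calculation. The path runs in one stage, and the saddle point has a single imaginary frequency of 380i cm-1. Which of the two bonds at boron does the stretching in that motion? B9-O7 makes up 17% of the stretching of the two forming and breaking bonds in the imaginary mode, and B9-C8 makes up 83% of the stretching of the two forming and breaking bonds in the imaginary mode.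

I take the bond to carbon now. The path starts from B9-C8 measuring 1.60 Å at the reactant end of the path. Next comes B9-C8 measuring 1.88 Å at the transition state. The forecast of 1.84 Å for B9-C8 is 0.04 Å shorter than the calculated value and counts as a hit.

I take the bond to oxygen. The path ends with B9-O7 measuring 1.37 Å at the product end of the path. The optimised structure of the saddle point has B9-O7 measuring 1.57 Å at the transition state. The forecast of 1.72 Å for B9-O7 is 0.15 Å longer than the calculated value and counts as a hit.

Now energies. Unless something else is named, an energy here is an electronic energy at ωB97X-D/def2-SVP on geometries from B3LYP-D3(BJ)/def2-SVP in the gas phase and a barrier is counted from the reactant at its lowest located minimum. I begin with the balance of the step, a reaction energy that comes to -15.0 kcal/mol in electronic energy between the reactant and the product, each at its lowest located minimum at ωB97X-D/def2-SVP//B3LYP-D3(BJ)/def2-SVP in the gas phase. For the height of the climb, the calculation arrives at a barrier of 9.6 kcal/mol in electronic energy above the reactant at its lowest located minimum at ωB97X-D/def2-SVP//B3LYP-D3(BJ)/def2-SVP in the gas phase. The blind forecast of 14.0 kcal/mol for the barrier in electronic energy above the reactant at its lowest located minimum at ωB97X-D/def2-SVP//B3LYP-D3(BJ)/def2-SVP in the gas phase lies 4.4 kcal/mol over the calculated value.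

That leaves the look of the saddle point. By bond order is meant the Wiberg bond order in the IAO basis, by charge the IAO charge, at B3LYP-D3(BJ)/def2-SVP. I note a charge of 0.36 e on B9 at the reactant end of the path, and next to it a charge of 0.31 e on B9 at the transition state. The oxygen goes from a charge of -0.41 e on O7 at the reactant end of the path to a charge of -0.36 e on O7 at the transition state. The two bonds at boron appear as B9-O7 with a bond order of 0.72 and B9-C8 with a bond order of 0.55. The two bonds of the carbon and oxygen chain appear as C8-C6 with a bond order of 1.31 and C6-O7 with a bond order of 1.32.

How far has each bond come? B9-O7 has covered 59% of the way to its product bond order. B9-C8 has covered 43% of the way to its product bond order. B9-O7 is further along than B9-C8 at the transition state. The two forming and breaking bonds have made 51% of their change in bond order on average at the transition state, with a synchronicity of 0.84 at the transition state. The blind forecast that the transition state would be early does not hold: this is a central transition state.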